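The bonds to be made and broken in `CC(C)[C:1](=[S:3])[O:8][c:5]1ccccc1>>CC(C)[C:1]([S:3][c:5]1ccccc1)=[O:8]` are C5-S3, which forms, and C5-O8, which breaks. The step drawn here, read from left to right, is a 1,3 shift of an aryl group from oxygen to sulfur in O-aryl thiono compounds.

What surrounds these bonds in the drawing? C1 carries an isopropyl group, a double bond to S3 and a single bond to O8, and O8 holds the phenyl ring through its carbon C5. In the product, S3 holds the ring through C5, and C1 is double bonded to O8. So O8-C1 rises to a double bond and C1-S3 drops to a single bond in the same step.

The ring carbon C5 thus passes from one neighbour of C1 to the other. How many stages does this passage take? In the calculation, the path has a single stage.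

How long are the two reacting bonds at the saddle point? The path starts with C5-O8 measuring 1.39 Å at the reactant end of the path and ends with C5-S3 measuring 1.78 Å at the product end of the path. Between these ends, the optimised saddle point has 2.30 Å for C5-S3 and 1.88 Å for C5-O8 at the transition state.

Charges are IAO charges and bond orders are Wiberg bond orders in the IAO basis, at B3LYP-D3(BJ)/def2-SVP. How far has each bond come? C5-S3 stands at 52% of its change in bond order at the transition state, and C5-O8 stands at 55% of its change in bond order. Does either bond stand apart from the other? At the transition state, C5-O8 and C5-S3 are about equally far along. And where on the path does this point lie? The transition state is central.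

What of the two bonds at C1? The saddle point has an O8-C1 bond order of 1.49 at the transition state and a C1-S3 bond order of 1.37.

How is charge shared between the two atoms that exchange the ring? The reactant has a charge of -0.28 e on O8 at the reactant end of the path beside a charge of -0.15 e on S3. The saddle point has a charge of -0.35 e on O8 at the transition state beside a charge of -0.05 e on S3.

How high is the pass, and where does the step end? The setting, unless another is named: electronic energy, ωB97M-V/def2-TZVP//B3LYP-D3(BJ)/def2-SVP, the gas phase, with a barrier measured from the reactant at its lowest located minimum. For the climb to the saddle point the calculation gives a barrier of 43.7 kcal/mol in electronic energy above the reactant at its lowest located minimum at ωB97M-V/def2-TZVP//B3LYP-D3(BJ)/def2-SVP in the gas phase. The computed step closes with a reaction energy that comes to -11.0 kcal/mol in electronic energy between the reactant and the product, each at its lowest located minimum at ωB97M-V/def2-TZVP//B3LYP-D3(BJ)/def2-SVP in the gas phase.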